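`CC(=O)[C:8](/[CH:4]=[N:3]/C)=[CH:7]/[O:6][C:5](C)=O`

I start with what is drawn. C5 is the carbonyl carbon of an acetyl group, and it sits on O6. O6 is bound to C7. C7 is double-bonded to C8. C8 carries a second acetyl group and also C4. C4 is double-bonded to N3, and N3 bears a methyl group.

The step as drawn is `CC(=O)[C:8](/[CH:4]=[N:3]/C)=[CH:7]/[O:6][C:5](C)=O>>CC(=O)/[C:8](=[CH:4]/[N:3](C)[C:5](C)=O)[CH:7]=[O:6]`.

The step drawn here, read from left to right, is a 1,5-shift of an acyl group from oxygen to nitrogen.

I write down the bonds. N3-C5 forms and O6-C5 breaks. C4-C8 and C7-O6 each rise to a double bond. N3-C4 and C8-C7 each drop to a single bond.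

What would one expect from these structures? The forecaster judged the imine nitrogen only moderately nucleophilic. The forecaster thought the enol ester oxygen a good leaving group. It reasoned that passage through a tetrahedral-like C5 would still be costly. It expected a climb that heat could reach but that would not be easy. For the energy of the step, the forecaster argued that trading an ester linkage for an amide linkage would be a clear gain. It reasoned that the nitrogen lone pair would delocalize into the acetyl carbonyl more strongly than the oxygen did.

Now I need the height. Energies are given in electronic energy at ωB97M-V/def2-TZVP//B3LYP-D3(BJ)/def2-SVP in the gas phase, unless something else is named, and a barrier is counted from the reactant at its lowest located minimum. I commit to that zero and read off a barrier of 9.5 kcal/mol in electronic energy above the reactant at its lowest located minimum at ωB97M-V/def2-TZVP//B3LYP-D3(BJ)/def2-SVP in the gas phase. For the height of the climb, the blind forecast of 28.0 kcal/mol for the barrier in electronic energy above the reactant at its lowest located minimum at ωB97M-V/def2-TZVP//B3LYP-D3(BJ)/def2-SVP in the gas phase came out 18.5 kcal/mol too high.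

The path has a start of its own. Its reactant end is a minimum too. That zero gives a barrier of 7.2 kcal/mol in electronic energy above the minimum at the reactant end of the path at ωB97M-V/def2-TZVP//B3LYP-D3(BJ)/def2-SVP in the gas phase.

Next comes the level of theory. Keeping the structures of the saddle point and of the minima on both sides as B3LYP-D3(BJ)/def2-SVP gave them, the barrier in electronic energy above the reactant at its lowest located minimum in the gas phase is 7.6 kcal/mol at B3LYP-D3(BJ)/def2-SVP, 8.2 kcal/mol at B3LYP-D3(BJ)/6-31G(d), 6.9 kcal/mol at PBE0-D3(BJ)/def2-SVP, 7.2 kcal/mol at PBE0-D3(BJ)/def2-TZVP and 9.5 kcal/mol at ωB97M-V/def2-TZVP. I take the shifts one at a time. Set against B3LYP-D3(BJ)/def2-SVP, B3LYP-D3(BJ)/6-31G(d)//B3LYP-D3(BJ)/def2-SVP moves the barrier, counted from the reactant at its lowest located minimum, by 0.6 kcal/mol, which counts as about the same, both in electronic energy in the gas phase. Then the second one: set against B3LYP-D3(BJ)/def2-SVP, PBE0-D3(BJ)/def2-SVP//B3LYP-D3(BJ)/def2-SVP moves the barrier, counted from the reactant at its lowest located minimum, by 0.7 kcal/mol, which counts as about the same, both in electronic energy in the gas phase. The third one closes this check: set against B3LYP-D3(BJ)/def2-SVP, PBE0-D3(BJ)/def2-TZVP//B3LYP-D3(BJ)/def2-SVP moves the barrier, counted from the reactant at its lowest located minimum, by 0.4 kcal/mol, which counts as about the same, both in electronic energy in the gas phase.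

I add continuum solvent last. Going from the gas phase to a conductor-like polarizable continuum model of acetonitrile at B3LYP-D3(BJ)/def2-SVP, in electronic energy, lowers the barrier, counted from the reactant at its lowest located minimum, by 2.1 kcal/mol, and going from the gas phase to the SMD (solvation model based on density) continuum model of acetonitrile at B3LYP-D3(BJ)/def2-SVP, in electronic energy, lowers the barrier, counted from the reactant at its lowest located minimum, by 2.6 kcal/mol. The other solvent comes next: going from the gas phase to a conductor-like polarizable continuum model of toluene at B3LYP-D3(BJ)/def2-SVP, in electronic energy, lowers the barrier, counted from the reactant at its lowest located minimum, by 1.2 kcal/mol, and going from the gas phase to the SMD (solvation model based on density) continuum model of toluene at B3LYP-D3(BJ)/def2-SVP, in electronic energy, lowers the barrier, counted from the reactant at its lowest located minimum, by 1.7 kcal/mol.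

Where does the step lead? The path closes with a reaction energy of -5.6 kcal/mol in electronic energy between the minima at the two ends of the path at ωB97M-V/def2-TZVP//B3LYP-D3(BJ)/def2-SVP in the gas phase. I also note a reaction energy of -7.8 kcal/mol in electronic energy between the minima at the two ends of the path at B3LYP-D3(BJ)/def2-SVP in the gas phase. Last I write down a reaction energy of -8.0 kcal/mol in electronic energy between the separate, relaxed molecules of the two sides at ωB97M-V/def2-TZVP//B3LYP-D3(BJ)/def2-SVP in the gas phase. The blind forecast of -12.0 kcal/mol for the reaction energy in electronic energy between the separate, relaxed molecules of the two sides at ωB97M-V/def2-TZVP//B3LYP-D3(BJ)/def2-SVP in the gas phase came out 4.0 kcal/mol too low.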